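What exactly changes between the two sides of `CC(=O)O/[CH:5]=[CH:3]/[CH:6]=[CH2:7].C[C:1](c1ccco1)=[S:9]>>CC(=O)O[C@H:5]1[CH:3]=[CH:6][CH2:7][C@:1](C)(c2ccco2)[S:9]1`, atom by atom?

The ring of atoms in which the bonds change has six members: C5, C3, C6 and C7 from one molecule, C1 and S9 from the other. As drawn, from left to right, this step is a hetero-Diels-Alder reaction of a diene with a thiocarbonyl compound.

On the left stand two separate molecules. The diene `[CH2:7]=[CH:6]/[CH:3]=[CH:5]/OC(C)=O` is an open chain of four carbons, with double bonds at C3-C5 and C7-C6 and a single bond at C6-C3 between them. Its end C5 carries the oxygen of an acetate group, and its other end, C7, is a methylene end. The thiocarbonyl compound `C[C:1](=[S:9])c1ccco1` has its double bond at C1-S9, and C1 carries a methyl group and a furan ring, attached through the ring carbon next to the furan oxygen. On the right stands one molecule, `CC(=O)O[C@H:5]1[CH:3]=[CH:6][CH2:7][C@:1](C)(c2ccco2)[S:9]1`, whose six-membered ring contains S9 as its only heteroatom.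

Two bonds form: C7-C1 joins the methylene end to the thiocarbonyl carbon, and C5-S9 joins the carbon bearing the acetate oxygen to sulfur. C1-S9 drops to a single bond, as do C3-C5 and C7-C6, and C6-C3 rises to a double bond. As drawn, no bond is lost entirely. In the product, C5 and C1 are stereocentres, each drawn with a defined configuration. The transition state of this step is the exo one.

Throughout this class two molecules become one; the two reaction energies told here are taken between the separate, relaxed molecules of the two sides, as the product side's energy less the reactant side's; the level is B3LYP-D3(BJ)/def2-SVP in the gas phase, for geometries and harmonic frequencies too; 298.15 K, every species an ideal gas at 1 atm; the entropy term means minus the temperature times the entropy of the product side less that of the reactant side, so lost entropy shows as a plus. For this step the calculation gives a reaction energy of -28.4 kcal/mol in electronic energy and of -10.3 kcal/mol in free energy: its correction is +18.1 kcal/mol. The entropy term alone comes to +15.2 kcal/mol: the product is one molecule where two moved and turned freely, and that motion is now vibration; the remaining +2.9 kcal/mol of the correction comes from zero-point energy and thermal enthalpy. Leaving the class aside and counting all 30,148 computed steps in which two molecules become one, none larger than 28 non-hydrogen atoms, the middle one of the corrections is +18.1 kcal/mol; four in five stay between +16.0 kcal/mol and +19.8 kcal/mol; for a step whose class is not counted, that gives the rule by the count of molecules: electronic reaction energy plus 18.1 kcal/mol, margin 2.1 kcal/mol. The margin is too narrow for some kinds of joining, though, whose correction is only about 15 kcal/mol. +17.9 kcal/mol is the median correction of 160 counted steps of this one class; four in five of them lie from +16.9 kcal/mol to +18.9 kcal/mol; the step told here stands inside that range. The reaction energy in free energy of a further step of this class is estimated as its electronic reaction energy plus 17.9 kcal/mol, the margin being 1.0 kcal/mol, that range's farthest reach from its median, which covers at least four in five of the counted steps; the two margins come from how far the corrections scatter; the error of the level itself is in neither. On this step the rule by the count of molecules gives -10.3 kcal/mol, which is the computed value to the tenth. Worked with the class's median, -28.4 kcal/mol plus 17.9 kcal/mol comes to -10.5 kcal/mol, which lies 0.2 kcal/mol from the computed -10.3 kcal/mol, inside the class's margin of 1.0 kcal/mol; on this step the rule by the count of molecules is the closer of the two.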